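The first thought on seeing the structures would concern the imine nitrogen and the far end of the azide chain. The step is drawn as `Cc1ccc(/[C:4](=[N:1]\C)[N:7]=[N+:6]=[N-:3])cc1>>Cc1ccc(-[c:4]2[n:1](C)[n:3][n:6][n:7]2)cc1`. The step drawn here, read from left to right, is an azide-tetrazole ring closure. In the reactant C4 carries the para-tolyl group and holds a double bond to N1 and a single bond to N7. N1 bears a methyl group. N7, N6 and N3 make up the azide chain, with the formal positive charge on N6 and the formal negative charge on N3. The product holds a five-membered ring of four nitrogens and one carbon, and the para-tolyl group stays on that carbon. The one new bond is N1-N3.

The forecaster pictured a pericyclic closure of a five-atom, six-electron chain. The forecaster reasoned that N1 would supply its lone pair and that N3 would accept it. It reasoned that no bond would break, so the cost should lie only in bending the azide and in bringing the two nitrogens together against their lone-pair repulsion. The forecaster assumed that the methyl group on N1 stood anti to the azide, so the N1 lone pair should point toward N3. It judged that no prior isomerisation would be needed. The forecaster expected conjugation of the para-tolyl group with the imine to raise the barrier slightly, and it thought the methyl group would make N1 somewhat more nucleophilic. From these effects the forecaster inferred its figure for the barrier. The forecaster expected the N1-N3 distance to be long at the transition state, because the closure should release energy and the electrons should flow through a delocalised chain. It reasoned that this distance would lie inside the nonbonded separation and that it would stay clear of the final ring bond. The forecaster concluded that the transition state would be central, with the azide partly bent and the ring partly formed.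

The calculation locates a saddle point with a single imaginary frequency of 283i cm-1. Along the path the bonds change in one stage. How high does that saddle point stand? Energies are given in electronic energy at ωB97X-D/def2-TZVP//B3LYP-D3(BJ)/def2-SVP in the gas phase, unless something else is named, and a barrier is counted from the reactant at its lowest located minimum. With the saddle point and the minima on both sides kept as optimised at B3LYP-D3(BJ)/def2-SVP, the barrier in electronic energy above the reactant at its lowest located minimum in the gas phase comes to 13.0 kcal/mol at B3LYP-D3(BJ)/def2-SVP, 11.5 kcal/mol at B3LYP-D3(BJ)/6-31G(d), 13.6 kcal/mol at B3LYP-D3(BJ)/def2-TZVP, 15.5 kcal/mol at M06-2X/6-311+G(d,p) and 15.1 kcal/mol at ωB97X-D/def2-TZVP. The blind forecast of 17.0 kcal/mol for the barrier in electronic energy above the reactant at its lowest located minimum at ωB97X-D/def2-TZVP//B3LYP-D3(BJ)/def2-SVP in the gas phase lies 1.9 kcal/mol over the calculated value and counts as a hit. The step as a whole comes to a reaction energy of -22.2 kcal/mol in electronic energy between the separate, relaxed molecules of the two sides at ωB97X-D/def2-TZVP//B3LYP-D3(BJ)/def2-SVP in the gas phase. The surrounding medium is the next question. Going from the gas phase to the SMD (solvation model based on density) continuum model of acetonitrile at B3LYP-D3(BJ)/def2-SVP, in electronic energy, lowers the barrier, counted from the reactant at its lowest located minimum, by 1.3 kcal/mol. Going from the gas phase to the SMD (solvation model based on density) continuum model of toluene at B3LYP-D3(BJ)/def2-SVP, in electronic energy, moves the barrier, counted from the reactant at its lowest located minimum, by 1.0 kcal/mol, which counts as about the same.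

How far apart are the two closing nitrogens at the saddle point? The optimised path has N1-N3 at 1.35 Å at the product end of the path and N1-N3 at 2.20 Å at the transition state. The forecast of 2.05 Å for N1-N3 is 0.15 Å shorter than the calculated value and counts as a hit.

What remains is the electronic state of the chain at that point. By bond order is meant the Wiberg bond order in the IAO basis, by charge the IAO charge, at B3LYP-D3(BJ)/def2-SVP. The attacking nitrogen runs from N1 with a charge of -0.32 e at the reactant end of the path to N1 with a charge of -0.25 e at the transition state. The terminal azide nitrogen runs from N3 with a charge of -0.14 e at the reactant end of the path to N3 with a charge of -0.08 e at the transition state. Along the chain the saddle point has a C4-N7 bond order of 1.08, an N1-C4 bond order of 1.73 and an N6-N3 bond order of 2.20. The ring bond itself shows an N1-N3 bond order of 0.32. N1-N3 has covered 23% of the way to its product bond order. On the position of the saddle point along the path, the blind forecast that the transition state would be central does not hold: the transition state is early.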